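`O=[C:7]1[CH:8]=[CH:4][C@:2]1(F)C(F)(F)F`

Let us start at the board with what the drawing gives us. We have a four-membered ring with a carbonyl group in it. C2 carries a fluorine and a trifluoromethyl group, and it sits between the carbonyl carbon C7 and the ring carbon C4. C4 and C8 each carry one hydrogen and share a double bond. We write the reaction out: `O=[C:7]1[CH:8]=[CH:4][C@:2]1(F)C(F)(F)F>>O=[C:7]=[CH:8]/[CH:4]=[C:2](\F)C(F)(F)F`.

As drawn, from left to right, this step is an electrocyclic ring opening of a cyclobutenone to a vinylketene.

C7-C2 breaks, C7-C8 rises to a double bond, C4-C2 rises to a double bond, and C8-C4 drops to a single bond.

The forecaster pictured a conrotatory opening with fluorine turning inward toward C8 and the trifluoromethyl group turning outward. A fluorine lone pair should repel the developing orbital of the breaking bond, which would put the barrier above that of a plain cyclobutenone. The forecaster argued that the two groups on C2 should weaken C7-C2 and ease its stretching. The forecaster judged that the repulsion should outweigh this help. For the overall energy, opening the ring should bring relief, but converting a ketone into a ketene and moving fluorine onto an alkene carbon should cost energy. The forecaster concluded that these terms should largely cancel. With fluorine inward the product should be a little less stable, and the step should be mildly uphill.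

How high is the climb? We fix our terms: what follows is electronic energy at ωB97M-V/def2-TZVP on geometries from B3LYP-D3(BJ)/def2-SVP in the gas phase wherever nothing else is named, with each barrier counted from the reactant at its lowest located minimum. For this opening the calculation finds a 35.4 kcal/mol barrier in electronic energy above the reactant at its lowest located minimum at ωB97M-V/def2-TZVP//B3LYP-D3(BJ)/def2-SVP in the gas phase.

The blind forecast of 33.0 kcal/mol for the barrier in electronic energy above the reactant at its lowest located minimum at ωB97M-V/def2-TZVP//B3LYP-D3(BJ)/def2-SVP in the gas phase was 2.4 kcal/mol too low.

Now we walk through the kinds of energy. Next on the board goes a 33.7 kcal/mol barrier in electronic energy with zero-point energy above the reactant at its lowest located minimum at ωB97M-V/def2-TZVP//B3LYP-D3(BJ)/def2-SVP in the gas phase. Beside it we write a 33.7 kcal/mol barrier in enthalpy above the reactant at its lowest located minimum at ωB97M-V/def2-TZVP//B3LYP-D3(BJ)/def2-SVP in the gas phase.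

The free energy of activation is the difference in Gibbs free energy between the saddle point and the reactant.

The calculation gives a 33.3 kcal/mol barrier in free energy (harmonic, 1 atm) above the reactant at its lowest located minimum at ωB97M-V/def2-TZVP//B3LYP-D3(BJ)/def2-SVP in the gas phase. Turning to the low modes, we write a 33.5 kcal/mol barrier in free energy (low modes after Grimme, 1 atm) above the reactant at its lowest located minimum at ωB97M-V/def2-TZVP//B3LYP-D3(BJ)/def2-SVP in the gas phase. Changing the standard state brings us to a 33.5 kcal/mol barrier in free energy (low modes after Grimme, 1 M) above the reactant at its lowest located minimum at ωB97M-V/def2-TZVP//B3LYP-D3(BJ)/def2-SVP in the gas phase.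

Now we keep the geometries and turn to the level of theory.

The barrier in electronic energy above the reactant at its lowest located minimum in the gas phase, always with the saddle point and the minima on both sides as optimised at B3LYP-D3(BJ)/def2-SVP, comes to 31.9 kcal/mol at B3LYP-D3(BJ)/def2-SVP, 30.3 kcal/mol at B3LYP-D3(BJ)/def2-TZVP, 34.9 kcal/mol at M06-2X/6-311+G(d,p), 33.5 kcal/mol at PBE0-D3(BJ)/def2-TZVP and 35.4 kcal/mol at ωB97M-V/def2-TZVP.

We take one shift on its own line: set against B3LYP-D3(BJ)/def2-SVP, M06-2X/6-311+G(d,p)//B3LYP-D3(BJ)/def2-SVP raises the barrier, counted from the reactant at its lowest located minimum, by 2.9 kcal/mol, both in electronic energy in the gas phase.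

Last come the continuum media. For the first solvent, going from the gas phase to the SMD (solvation model based on density) continuum model of acetonitrile at B3LYP-D3(BJ)/def2-SVP, in electronic energy, moves the barrier, counted from the reactant at its lowest located minimum, by 0.8 kcal/mol, which counts as about the same. For the second solvent, going from the gas phase to the SMD (solvation model based on density) continuum model of toluene at B3LYP-D3(BJ)/def2-SVP, in electronic energy, moves the barrier, counted from the reactant at its lowest located minimum, by 0.7 kcal/mol, which counts as about the same.

Where does the step lead? The path ends with a reaction energy in electronic energy between the minima at the two ends of the path at ωB97M-V/def2-TZVP//B3LYP-D3(BJ)/def2-SVP in the gas phase that comes to -5.4 kcal/mol. The board then takes a reaction energy in electronic energy between the separate, relaxed molecules of the two sides at ωB97M-V/def2-TZVP//B3LYP-D3(BJ)/def2-SVP in the gas phase that comes to -5.6 kcal/mol.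

The blind forecast of 5.0 kcal/mol for the reaction energy in electronic energy between the separate, relaxed molecules of the two sides at ωB97M-V/def2-TZVP//B3LYP-D3(BJ)/def2-SVP in the gas phase was 10.6 kcal/mol too high.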